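Two bonds are at stake, and their labels stand in the reaction as drawn, `COc1cc2C(C(c3c4ccccc4[nH][c:3]3[O-:4])=Nc2cc1)=O.C[CH2:9][Br:2]>>O(C)c1ccc2c(c1)C(C(c1[c:3]([O:4][CH2:9]C)[nH]c3ccccc31)=N2)=O.[Br-:2]`: O4-C9 forms and C9-Br2 breaks. O4 carries the formal negative charge in the substrate, and C9 is the methylene carbon of the bromoethane, bonded to Br2. In the products O4 is bonded to both C3 and C9, and Br2 is a bromide ion.

What happens here is an SN2 attack on an alkyl halide by an aryloxide.

What has to be known before a barrier for this step means anything? How high is it? In which kind of energy is it quoted? From where is it counted? A figure can be judged once all three questions have answers.

Take a first setting: barriers count from the isolated molecules, in gas-phase electronic energy, unless said otherwise. A neural network potential named OrbMol v2 yielded geometries and energies. For this step that setting gives a 9.7 kcal/mol barrier in electronic energy above the separated molecules. The path was traced from one initial conformer.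

Is bare electronic energy the kind to trust? The calculation also carries the count on to free energy, with the low modes treated after Grimme. In that treatment each vibration's entropy lies between that of a harmonic oscillator and that of a free rotor, the softer the vibration, the closer to the rotor, while zero-point energy and enthalpy stay harmonic. What does this do to the figure for this step? In free energy (1 atm, 298 K, low modes treated after Grimme), the barrier counted from the separated molecules stands 13.5 kcal/mol above its value in electronic energy. The step now carries a 23.2 kcal/mol barrier in free energy above the separate molecules.

One question is left, and a sceptic asks it of every barrier: what if the two partners are counted as one bound pair, and kept apart from each other nowhere in the count? Counting from the complex of the two partners instead of the separate molecules puts 13.4 kcal/mol on the electronic barrier. The saddle point then has a 23.1 kcal/mol barrier in electronic energy above the partners' complex. Beside it stands a 23.6 kcal/mol barrier in free energy above the two partners' complex. The potential stands in for ωB97M-V in def2-TZVPD.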